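`C[Si](C)(C)O[C@@H:6]1[CH:1]=[CH:9][S:2]1>>C[Si](C)(C)O/[CH:6]=[CH:1]/[CH:9]=[S:2]`

`Fc1ccc([C@H:6]2[CH:1]=[CH:9][S:2]2)cc1>>Fc1ccc(/[CH:6]=[CH:1]/[CH:9]=[S:2])cc1`

Each of the two reactions drawn here, read from left to right, is a four-electron ring opening of a 2H-thiete.

The single change between the two structures is the group on C6. In the trimethylsiloxy member that group is an oxygen joined to C6 and to a silicon that bears three methyl groups; in the 4-fluorophenyl member it is a benzene ring joined to C6 through one ring carbon, with fluorine on the para carbon. Every other atom is common to both members. Each reactant holds a four-membered ring of three carbons and one sulfur, with one carbon-carbon double bond. Going round that ring: S2, C6, C1, C9, back to S2. C6 is the saturated ring carbon, with one hydrogen and the varied group; C1 and C9 carry one hydrogen each and share the double bond. In both reactions S2-C6 breaks and no bond forms. C1-C6 rises to a double bond, C9-C1 drops to a single bond, S2-C9 rises to a double bond. The varied group sits directly on C6, an atom that loses a bond in the ring opening. Each product is an open chain with a terminal carbon-sulfur double bond, a thioaldehyde: the varied group on C6, then C6, C1, C9 and S2 in a row, with the varied group and C9 trans across C1-C6.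

Two barriers that lie 1.0 kcal/mol or less apart count as too close to call; electronic energy and the gas phase apply to every barrier here; the geometries come from B3LYP-D3(BJ)/def2-SVP for both levels; the zero of both barriers is the reactant at its lowest located minimum. For the trimethylsiloxy member the barrier at B3LYP-D3(BJ)/def2-SVP is 7.0 kcal/mol, for the 4-fluorophenyl member it is 14.0 kcal/mol, a gap of 7.0 kcal/mol with the trimethylsiloxy member as the lower. At B3LYP-D3(BJ)/def2-TZVP, the trimethylsiloxy member has a barrier of 7.7 kcal/mol and the 4-fluorophenyl member one of 13.7 kcal/mol; between the two lies a gap of 6.0 kcal/mol, the trimethylsiloxy member being the lower. With the change of level the trimethylsiloxy member's barrier moves by +0.7 kcal/mol and the 4-fluorophenyl member's by -0.3 kcal/mol; taken as the 4-fluorophenyl member's barrier less the trimethylsiloxy member's, the gap is +7.0 kcal/mol at B3LYP-D3(BJ)/def2-SVP and +6.0 kcal/mol at B3LYP-D3(BJ)/def2-TZVP, a move of 1.0 kcal/mol. Over 114 counted pairs, made of 91 reactions of this class, the sizes of the moves have these medians: 0.2 kcal/mol for a barrier, 0.3 kcal/mol for a gap; for eight of ten gaps the move is 0.6 kcal/mol or less; among the 72 pairs with a called gap at B3LYP-D3(BJ)/def2-SVP the order is the same at B3LYP-D3(BJ)/def2-TZVP for 66, the other way round for none and too close to call for 6; this pair is among those counted. When a further pair of the class is taken up, what the gap is at B3LYP-D3(BJ)/def2-SVP serves as the estimate at B3LYP-D3(BJ)/def2-TZVP, and eight of ten stay within 0.6 kcal/mol of that; a barrier's own median move, 0.2 kcal/mol, does not exceed a gap's 0.3 kcal/mol; none of these numbers says how accurate either level is. For this pair the gap's move is 1.0 kcal/mol: beyond the 0.6 kcal/mol that covers eight cases of ten; the pair's order holds: the trimethylsiloxy member has the lower barrier at B3LYP-D3(BJ)/def2-SVP and at B3LYP-D3(BJ)/def2-TZVP.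

How often such an estimate holds was counted on some computed cases of the class; for further cases it may hold less often.

On the same geometries the more reliable ωB97M-V/def2-TZVP gives barriers of 12.6 kcal/mol for the trimethylsiloxy member and 21.6 kcal/mol for the 4-fluorophenyl member.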